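Question: given only the structures of `CC(N)[NH:3][C:9](=O)[C:1](C)(C)C>>C[CH:1](C)C.CC(N)[N:3]=[C:9]=O`, what does a forecast say about the barrier, the position of the transition state and the two partial bonds to H3, and what does the calculation give?

The forecaster thought at once of a thermal elimination through a small ring. The drawn structures show what has to happen. In `CC(N)[NH:3][C:9](=O)[C:1](C)(C)C` the atom H3 sits on N3, and C9 is the carbonyl carbon between N3 and the quaternary carbon C1. On the way to `C[CH:1](C)C` and `CC(N)[N:3]=[C:9]=O`, the bond C1-H3 forms, N3-H3 breaks and C1-C9 breaks. The reacting atoms C1, C9, N3 and H3 close a ring of four atoms at the transition state.

The forecaster reasoned that a ring this small would make the passage costly, since the hydrogen would have to cross a short span while a carbon-carbon bond stretches beside it. It reasoned that the three methyl groups on C1 would ease the stretching of the carbon-carbon bond somewhat. It expected the saturated group on nitrogen to matter hardly at all. The oxygen was thought to steady the cumulated double bonds as they develop. From this the forecaster concluded that the barrier would still be very high. For the geometry, the forecaster pictured the hydrogen about midway between nitrogen and carbon, and it expected both partial bonds to be stretched by a like amount. The carbon-carbon bond should by then already be elongated, in the forecaster's view. The forecaster judged that a midway hydrogen set against an advanced cleavage would give a central transition state.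

Now the calculation, geometry before energy. The reactant minimum has an N3-H3 distance of 1.01 Å at the reactant end of the path and a C1-C9 distance of 1.55 Å. The saddle point shows C1-H3 at 1.37 Å and N3-H3 at 1.33 Å and C1-C9 at 2.00 Å at the transition state. Its vibrational analysis gives a single imaginary frequency of 1885i cm-1. Within that mode, C1-H3 makes up 62% of the stretching of the three forming and breaking bonds in the imaginary mode, and N3-H3 makes up 37% of the stretching of the three forming and breaking bonds in the imaginary mode. The heavy-atom bond takes its own part: C1-C9 makes up 1% of the stretching of the three forming and breaking bonds in the imaginary mode.

How far have the bonds changed at this point? A word on the scheme: the bond orders are of Wiberg's kind, in the IAO basis and the charges are IAO charges, at B3LYP-D3(BJ)/def2-SVP. The calculation gives a bond order of 0.30 for C1-H3 at the transition state and a bond order of 1.52 for N3-C9. For the two breaking bonds, the bond order of N3-H3 at the transition state, 0.35, is smaller than that of C1-C9, 0.41. Over the whole set, on average the three forming and breaking bonds stand at 50% of their change in bond order at the transition state. As for the course of the path, along the path the bonds change in one stage.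

The charges tell where the electrons sit during the transfer. The calculation finds H3 with a charge of 0.31 e at the transition state and N3 with a charge of -0.45 e. The receiving carbon appears as C1 with a charge of -0.11 e.

The energy comes next, and its convention has to be fixed: what follows is electronic energy at ωB97M-V/def2-TZVP on geometries from B3LYP-D3(BJ)/def2-SVP in the gas phase wherever nothing else is named, with each barrier counted from the minimum at the reactant end of the path. For the climb the calculation gives a barrier of 86.9 kcal/mol in electronic energy above the minimum at the reactant end of the path at ωB97M-V/def2-TZVP//B3LYP-D3(BJ)/def2-SVP in the gas phase. For the balance between the two ends it gives a reaction energy of 16.2 kcal/mol in electronic energy between the minima at the two ends of the path at ωB97M-V/def2-TZVP//B3LYP-D3(BJ)/def2-SVP in the gas phase.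

The verdicts go item by item. On the barrier: the blind forecast of 70.0 kcal/mol for the barrier in electronic energy above the minimum at the reactant end of the path at ωB97M-V/def2-TZVP//B3LYP-D3(BJ)/def2-SVP in the gas phase came out 16.9 kcal/mol too low. On the position of the transition state: the blind forecast that the transition state would be central holds: this is a central transition state. On the new bond to carbon: the blind forecast of 1.42 Å for C1-H3 at the transition state came out 0.05 Å too long, which counts as a hit. On the bond to nitrogen: the forecast of 1.38 Å for N3-H3 came out 0.05 Å too long, which counts as a hit.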